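Notes to self on this step: `Fc1ccc([CH2:10]/[CH:9]=[CH:5]\[CH:1]=[CH:4]/[CH:8]=[CH2:6])cc1>>Fc1ccc(/[CH:10]=[CH:9]/[CH:5]=[CH:1]\[CH:4]=[CH:8]/[CH3:6])cc1`.

The bond to make is H10-C6 and the bond to break is H10-C10. C10 carries the fluorophenyl ring and H10, and from it a chain of seven carbons runs C10, C9, C5, C1, C4, C8, C6, ending in the methylene carbon C6. So H10 has to travel from one end of that chain to the other, and C6 ends up as a methyl carbon. In the drawing, C9-C5, C1-C4 and C8-C6 each drop to a single bond, while C10-C9, C5-C1 and C4-C8 each rise to a double bond. The fluorophenyl ring is drawn alike on both sides. As drawn, from left to right, this step is a [1,7]-sigmatropic hydrogen shift.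

The saddle point and the minima on both sides were optimised at B3LYP-D3(BJ)/def2-SVP, and every other level in these notes is a single point on those structures. Two questions to keep open. How high does moving H10 from C10 to C6 come out, and how far does that number differ from one level to the next? Does the energy of the product against the reactant differ as well? Convention for all of this: barriers are counted from the reactant at its lowest located minimum; unless something else is named they are given in electronic energy, in the gas phase, at B3LYP-D3(BJ)/def2-SVP.

Shifts first, each taken from the level of the geometry. What does a new basis set alone do to this saddle point? Going from B3LYP-D3(BJ)/def2-SVP to B3LYP-D3(BJ)/def2-TZVP//B3LYP-D3(BJ)/def2-SVP, in electronic energy in the gas phase, raises the barrier, counted from the reactant at its lowest located minimum, by 2.2 kcal/mol. And a different functional on that basis set? Going from B3LYP-D3(BJ)/def2-SVP to PBE0-D3(BJ)/def2-TZVP//B3LYP-D3(BJ)/def2-SVP, in electronic energy in the gas phase, moves the barrier, counted from the reactant at its lowest located minimum, by 0.0 kcal/mol, which counts as about the same. A third functional on that basis set? Going from B3LYP-D3(BJ)/def2-SVP to ωB97M-V/def2-TZVP//B3LYP-D3(BJ)/def2-SVP, in electronic energy in the gas phase, raises the barrier, counted from the reactant at its lowest located minimum, by 6.9 kcal/mol. Last, a level with its own functional and its own basis set: going from B3LYP-D3(BJ)/def2-SVP to ωB97X-D/6-311+G(d,p)//B3LYP-D3(BJ)/def2-SVP, in electronic energy in the gas phase, raises the barrier, counted from the reactant at its lowest located minimum, by 4.3 kcal/mol.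

Now the barriers themselves, level by level in that order. Keeping the structures of the saddle point and of the minima on both sides as B3LYP-D3(BJ)/def2-SVP gave them, the barrier in electronic energy above the reactant at its lowest located minimum in the gas phase is 18.2 kcal/mol at B3LYP-D3(BJ)/def2-SVP, 20.4 kcal/mol at B3LYP-D3(BJ)/def2-TZVP, 18.3 kcal/mol at PBE0-D3(BJ)/def2-TZVP, 25.2 kcal/mol at ωB97M-V/def2-TZVP and 22.5 kcal/mol at ωB97X-D/6-311+G(d,p).

On to the two sides of the step, in that order of levels, starting from the geometry's own. The calculation gives a -7.8 kcal/mol reaction energy in electronic energy between the separate, relaxed molecules of the two sides at B3LYP-D3(BJ)/def2-SVP in the gas phase. Next comes a -7.1 kcal/mol reaction energy in electronic energy between the separate, relaxed molecules of the two sides at B3LYP-D3(BJ)/def2-TZVP//B3LYP-D3(BJ)/def2-SVP in the gas phase. After it stands a -7.2 kcal/mol reaction energy in electronic energy between the separate, relaxed molecules of the two sides at PBE0-D3(BJ)/def2-TZVP//B3LYP-D3(BJ)/def2-SVP in the gas phase. Then comes a -4.7 kcal/mol reaction energy in electronic energy between the separate, relaxed molecules of the two sides at ωB97M-V/def2-TZVP//B3LYP-D3(BJ)/def2-SVP in the gas phase. Last comes a -4.8 kcal/mol reaction energy in electronic energy between the separate, relaxed molecules of the two sides at ωB97X-D/6-311+G(d,p)//B3LYP-D3(BJ)/def2-SVP in the gas phase.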